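In `CC(C)(C(F)(F)F)[C:3]#[CH:2].C[S:5][OH:9]>>CC(C)(C(F)(F)F)/[CH:3]=[CH:2]/[S@:5](C)=[O:9]`, the bonds C3-H9 and C2-S5 form and O9-H9 breaks: H9 passes from O9 to C3, and the sulfur atom S5 attaches to the terminal carbon C2. One reactant is a terminal alkyne whose triple bond runs between C3 and C2. C2 is the end of the chain and bears one hydrogen. C3 bears a quaternary carbon, and that carbon carries two methyl groups and a trifluoromethyl group. The other reactant is methanesulfenic acid: S5 bears a methyl group and O9, and O9 bears H9. The product is a vinyl sulfoxide. C3 now bears the former H9 beside its quaternary carbon, C2 bears S5 beside its own hydrogen, and the two carbons are joined by a double bond, with S5 and the quaternary carbon on opposite sides of it. O9 is drawn with a double bond to S5, which is a stereogenic centre in the product.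

Of this reaction's class 30 reactions are computed by us and summarised on a card (the numbers of one class's reactions, counted together); each is, as drawn, a syn addition of a sulfenic acid to an alkyne over five centres, giving the vinyl sulfoxide; without exception they pair a terminal alkyne with methanesulfenic acid or another sulfenic acid; of each the card counts the path that forms the new stereogenic double bond in the (E) form; their size: 6 to 12 non-hydrogen atoms in all. The level is ωB97M-V/def2-TZVP//B3LYP-D3(BJ)/def2-SVP in the gas phase, the energies are electronic, and a barrier counts from the separated molecules. The card's median barrier is 14.8 kcal/mol, and eight of ten of its barriers lie between 10.9 kcal/mol and 16.9 kcal/mol. With each member left out in turn, the median of the others misses its barrier by 1.7 kcal/mol on the mean and comes within two kcal/mol for 60% of them. Made without this reaction, the estimate is 14.9 kcal/mol. The calculation on this reaction itself puts the barrier at 12.8 kcal/mol. This barrier lies inside the span in which eight of ten of the card's barriers lie. The estimate came out 2.1 kcal/mol too high, a miss about as large as the card's mean error of 1.7 kcal/mol. At the saddle point, C3-H9 spans 1.43 Å to 1.56 Å over the card's middle eight tenths, is estimated at 1.46 Å and calculated at 1.50 Å; C2-S5 spans 2.31 Å to 2.37 Å over the card's middle eight tenths, is estimated at 2.34 Å and calculated at 2.33 Å; O9-H9 spans 1.10 Å to 1.17 Å over the card's middle eight tenths, is estimated at 1.16 Å and calculated at 1.13 Å.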